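`[C@H]1(c2ccccc2Cl)n2n[c:2]([NH:5][C:3]([CH:4](C)[CH3:7])=[O:8])[n:1]c2NC(c2ccccc2)=C1`

The part that moves is the link C3-N5 between the carbonyl carbon C3 and the amide nitrogen N5 in `[C@H]1(c2ccccc2Cl)n2n[c:2]([NH:5][C:3]([CH:4](C)[CH3:7])=[O:8])[n:1]c2NC(c2ccccc2)=C1`. The step is a rotation around the carbon-nitrogen bond in an N-aryl amide. On the nitrogen side, N5 carries H5 and C2, and C2 is a ring carbon of a triazole fused to a dihydropyrimidine ring, which bears a phenyl group and a chlorophenyl group. On the carbonyl side, C3 carries O8 and C4, the central carbon of an isopropyl group in which C7 is one of the methyl carbons. The geometries and energies were produced by OrbMol v2, a neural network potential. The drawing leaves several things open. Which neighbour of N5 faces O8 at each end of the motion, and how do the torsions run between them? Does C3-N5 keep its length on the way over the top? Does N5 stay flat or fold into a pyramid? Do the isopropyl group and the fused ring system stand still while the amide turns? What does the passage cost in energy?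

Take the torsions first. At the start C2 stands on the side of O8, and at the end H5 does. At the start the torsion O8-C3-N5-H5 is about 165°, at the saddle point 61°, at the end about 10°. The torsion angle O8-C3-N5-C2 runs from about 5° through -63° at the saddle to about -175°. At the saddle point C2 and H5 straddle the carbonyl plane and lean toward O8. The bond and the nitrogen come next. C3-N5 is 1.38 Å at the start, 1.46 Å at the saddle point and 1.39 Å at the end. At the start the angle sum at N5 is 357°, at the transition state about 335°, at the end 360°. The outer groups answer the last question of shape. The group joined through C4-C3 turns as well. The torsion angle C7-C4-C3-O8 goes from about 80° through 121° at the transition state to about -130°. The group joined through N5-C2 turns as well. The tilt about N5-C2, counted from flat, reads about 40° at the transition state, against about 55° at the start and about 35° at the end.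

The energies come last. Gas-phase electronic energy is meant, counted from the starting minimum. Over the saddle point the step costs a 9.7 kcal/mol barrier. The path began from one initial conformer. The same profile gives 8.5 kcal/mol for the reverse step. OrbMol v2 aims to copy ωB97M-V with def2-TZVPD. The end lies 1.2 kcal/mol above the start. Just one of the two ways over the top was computed.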